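Which end of the triple bond takes the oxygen when `C[C:6](C)=[S+:1][O-:9]` meets `C[C:7]#[C:3]c1ccoc1`?

Start with what the drawings hold. In the first molecule C6 carries two methyl groups and is double-bonded to S1. S1 has a formal positive charge, and O9, bonded to S1, has a formal negative charge. These three atoms make a chain with C6 and O9 at its ends. In the second molecule C3 and C7 are joined by a triple bond; C3 bears the furan ring and C7 a methyl group. The two ends of the chain can add across the two carbons of the triple bond, and a ring of five atoms closes, holding C6, S1, O9, C3 and C7. The two alkyne carbons bear different groups, and that gives a fork: each path makes one bond from C6 and one from O9, to opposite alkyne carbons.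

Path 2 is drawn as `C[C:6](C)=[S+:1][O-:9].C[C:7]#[C:3]c1ccoc1>>C[C:6]1(C)[S:1][O:9][C:7](C)=[C:3]1c1ccoc1`. C6-C3 forms and O9-C7 forms, and the product `C[C:7]1=[C:3](c2ccoc2)[C:6](C)(C)[S:1][O:9]1` has the furan ring on the carbon bonded to C6.

Path 1 is drawn as `C[C:6](C)=[S+:1][O-:9].C[C:7]#[C:3]c1ccoc1>>C[C:6]1(C)[S:1][O:9][C:3](c2ccoc2)=[C:7]1C`. Here C6-C7 forms and O9-C3 forms, and the product `C[C:7]1=[C:3](c2ccoc2)[O:9][S:1][C:6]1(C)C` has the furan ring on the carbon bonded to O9. On either path C6-S1 drops to a single bond, and C3 and C7 end up joined by a double bond.

Throughout, the charges are IAO charges and the bond orders are of Wiberg's kind, in the IAO basis, at B3LYP-D3(BJ)/def2-SVP. Three questions stand open. How far have the new bonds come at each transition state? How high is each barrier? And what tells the two transition states apart?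

Take path 2. Its saddle point, like that of path 1, has the reacting atoms in a ring of five atoms. The optimised structure shows C6-C3 at 2.35 Å and O9-C7 at 2.02 Å at the transition state of path 2. Do the two bonds stand at different places on their way? Here O9-C7 and C6-C3 are about equally far along at the transition state of path 2.

Now path 1, with the carbon partners of C6 and O9 exchanged. Its saddle point has C6-C7 at 2.19 Å and O9-C3 at 2.24 Å at the transition state of path 1. And where do the two saddle points stand along their paths? In the calculation, the transition state is early in both paths.

How high are they? Unless something else is named, an energy here is an electronic energy at ωB97M-V/def2-TZVP on geometries from B3LYP-D3(BJ)/def2-SVP in the gas phase, and a barrier is counted from the separated molecules. With both paths measured this way, going from path 2 to path 1 raises the barrier in electronic energy above the separated molecules at ωB97M-V/def2-TZVP//B3LYP-D3(BJ)/def2-SVP in the gas phase by 2.2 kcal/mol, from 23.7 kcal/mol to 25.9 kcal/mol. For the fork itself, path 2 is favoured over path 1, of the paths computed. Path 2 is the one that puts O9 on C7, the carbon bearing the methyl group.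

What of the products? The reaction energy in electronic energy between the separate, relaxed molecules of the two sides at ωB97M-V/def2-TZVP//B3LYP-D3(BJ)/def2-SVP in the gas phase on path 1, -45.1 kcal/mol, is higher than that on path 2, -47.4 kcal/mol.

What tells the transition states apart? Begin with the atoms of the chain. At its carbon end, the charge on C6 at the transition state of path 2, -0.09 e, and that at the transition state of path 1, -0.09 e, are about the same. At its oxygen end, the charge on O9 at the transition state of path 2, -0.69 e, is more positive than that at the transition state of path 1, -0.73 e. Then come the two alkyne carbons. The calculation places -0.13 e on C3 at the transition state of path 2 and 0.08 e on C7. The same two atoms show 0.02 e on C3 at the transition state of path 1 and -0.08 e on C7.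

What do the barriers look like at the level used for the geometries? The barrier in electronic energy above the separated molecules at B3LYP-D3(BJ)/def2-SVP in the gas phase on path 1, 15.7 kcal/mol, is higher than that on path 2, 13.9 kcal/mol.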